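What would strike a reader of the structures at once? The forecaster pictured a ring of six reacting atoms in which a hydrogen is handed across while carbon changes partners.

What do the drawings themselves show? The reactants are `C[C:9](O)=[O:4]` and `O[CH2:5][CH2:6][NH2:7]`, the products `C[C:9](O)([OH:4])[CH2:5]O` and `[NH:7]=[CH2:6]`. Between the two sides C5-C9 forms and H7-O4 forms. C5-C6 breaks and N7-H7 breaks. C6-N7 rises to a double bond, and C9-O4 drops to a single bond. The six atoms named in these labels make up the ring.

How high should the barrier be? The forecaster reasoned that the carboxyl carbon would be a poor partner for an attacking carbon. It thought that the carbon-carbon bond to be cleaved has nothing to help it go. The amine hydrogen was thought to be given up unwillingly. The forecaster judged that related transfers with cleavage of a carbon-carbon bond have high barriers, and it expected attraction between the two molecules at the saddle point to take a little off.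

Where should the transition state lie? The forecaster expected the products to stand above the reactants in energy, and it concluded that the transition state would be late. It reasoned that a hydrogen arriving on O4 would make C9 readier for attack. It thought that N7 would then push C5 out. The hydrogen should therefore be largely handed over, with N7-H7 much stretched. The forecaster expected C5-C9 to be only partly made, though at a rather close distance.

The RGD1 data set reports no path followed from this saddle point at a DFT level; it assigned the saddle point to this reaction with a trained classifier. The saddle point and the energies are the set's: electronic energies at B3LYP-D3/TZVP in the gas phase, each side as the set optimised it, each molecule on its own. Ours, at B3LYP-D3(BJ)/def2-SVP on the set's geometries, are the bond orders (Wiberg, IAO basis) and the IAO charges.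

What separates the two carbon atoms that are to be joined? The optimised saddle point has a C5-C9 distance of 2.12 Å at the transition state. On this contact, the forecast of 1.95 Å for C5-C9 was 0.17 Å too short.

And the bond from nitrogen to hydrogen? The same structure shows an N7-H7 distance of 1.05 Å. The forecast of 1.50 Å for N7-H7 was 0.45 Å too long.

What of the other two distances in the ring? The geometry has an H7-O4 distance of 1.69 Å and a C5-C6 distance of 2.42 Å.

How far has each bond changed at the saddle point? For the two carbon-carbon bonds, C5-C6 has made 73% of its change in bond order, and C5-C9 has made 50% of its change in bond order. For the two bonds to the hydrogen, N7-H7 has made 19% of its change in bond order, and H7-O4 has made 15% of its change in bond order. At the transition state, C5-C6 is further along than N7-H7. The spread among the four is expressed by a synchronicity of 0.62 at the transition state.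

What do they amount to as a whole? On average the four forming and breaking bonds stand at 39% of their change in bond order at the transition state. As to where the saddle point lies between the two sides, the blind forecast that the transition state would be late does not hold: the saddle point is early.

What do the two bonds that only change their order show? The analysis finds a bond order of 1.55 for C6-N7 at the transition state and a bond order of 1.41 for C9-O4.

How do the two sides compare in energy? The calculation gives a reaction energy that comes to 21.3 kcal/mol. For the way back there is a reverse barrier above the separate products that comes to 43.6 kcal/mol.

How high is the climb in the forward direction? The saddle point stands for a 64.9 kcal/mol barrier above the separate reactants. Concerning that height, the blind forecast of 60.0 kcal/mol for the barrier was 4.9 kcal/mol too low. A second calculation, at the more reliable ωB97M-V/def2-TZVP//B3LYP-D3(BJ)/def2-SVP and with each molecule at its lowest located minimum, gives this step a forward barrier of 80.5 kcal/mol.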